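I start from the drawing: `CC(C)(C)[N+:9]([B-:8](Cl)(Cl)[CH2:3][CH:4]=[CH2:5])=[CH2:6]>>CC(C)(C)[N:9]([B:8](Cl)Cl)[CH2:6][CH2:5][CH:4]=[CH2:3]`. I read the left side atom by atom. B8 carries two chlorines, N9 and the allyl chain through C3. N9 carries a tert-butyl group and a double bond to the methylene carbon C6. Boron bears a formal minus charge and nitrogen a formal plus charge. C5 is the terminal alkene carbon of the chain, and C4 stands between C5 and C3. On the right, neither boron nor nitrogen bears a formal charge.

The step drawn here, read from left to right, is a transfer of the allyl group from boron to the imine carbon within the adduct of an allylborane with an imine, over a ring of six, giving an aminoborane.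

Now I list the changes. C5-C6 forms. C3-B8 breaks. C4-C3 rises to a double bond. C5-C4 drops to a single bond. N9-C6 drops to a single bond. Tracing the atoms C3, C4, C5, C6, N9 and B8 gives me the ring of six, and the saddle point has the boat shape.

That leaves my questions. How long are the two key bonds at the saddle point? How far has each come? How high is the climb, and where does the step end?

I begin with the bond that must break. The reactant has a C3-B8 distance of 1.63 Å at the reactant end of the path. The optimised saddle point has lengths of 2.05 Å for C5-C6 and 1.98 Å for C3-B8 at the transition state. The new bond ends with a C5-C6 distance of 1.54 Å at the product end of the path.

Next I need bond orders and charges, and here charges are IAO charges and bond orders are Wiberg bond orders in the IAO basis, at B3LYP-D3(BJ)/def2-SVP. At the saddle point I find a bond order of 0.49 for C5-C6 at the transition state and a bond order of 0.52 for C3-B8. C5-C6 has covered 49% of the way to its product bond order, and C3-B8 has covered 42% of the way to its product bond order. On average the two forming and breaking bonds stand at 46% of their change in bond order. Where does that place the saddle point? The transition state is central. The path runs in one stage.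

What about the neighbouring bonds? The allyl chain shows a bond order of 1.39 for C4-C3 at the transition state and a bond order of 1.41 for C5-C4. On the nitrogen side I read a bond order of 1.34 for N9-C6 and a bond order of 1.01 for B8-N9.

Does charge gather on C6 as C5 approaches? The calculation has C6 with a charge of -0.05 e at the reactant end of the path and C6 with a charge of -0.11 e at the transition state.

I also check the motion at the saddle point, which has a single imaginary frequency of 509i cm-1. Does that mode stretch both key bonds? C5-C6 makes up 54% of the stretching of the two forming and breaking bonds in the imaginary mode, and C3-B8 makes up 46% of the stretching of the two forming and breaking bonds in the imaginary mode.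

Now the energies. The level is PBE0-D3(BJ)/def2-TZVP//B3LYP-D3(BJ)/def2-SVP in the gas phase, the energies are given in electronic energy and a barrier is counted from the minimum at the reactant end of the path, unless something else is named. For the climb, the calculation gives a barrier that comes to 15.2 kcal/mol in electronic energy above the minimum at the reactant end of the path at PBE0-D3(BJ)/def2-TZVP//B3LYP-D3(BJ)/def2-SVP in the gas phase. Where does the step end? It ends with a reaction energy of -18.9 kcal/mol in electronic energy between the minima at the two ends of the path at PBE0-D3(BJ)/def2-TZVP//B3LYP-D3(BJ)/def2-SVP in the gas phase.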